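`[CH:2]#[N+:4][NH-:9].CC[C:8]#[C:6]C(=O)OC`

Five atoms, C2, N4, N9, C8 and C6, make up the ring in which the bonds change at the saddle point of this step: `[CH:2]#[N+:4][NH-:9].CC[C:8]#[C:6]C(=O)OC>>CC[c:8]1[nH:9][n:4][cH:2][c:6]1C(=O)OC`. The step drawn here, read from left to right, is a 1,3-dipolar cycloaddition of a nitrile imine to an alkyne.

The nitrile imine `[CH:2]#[N+:4][NH-:9]` is a chain of three heavy atoms. C2 carries one hydrogen and is joined to N4 by a triple bond. N4 carries no hydrogen and bears the formal positive charge. N9, joined to N4 by a single bond, carries one hydrogen and bears the formal negative charge. The two charges cancel, so the molecule is neutral overall. Hydrogen is the only substituent on either end of the chain.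

In the alkyne `CC[C:8]#[C:6]C(=O)OC` the triple bond joins C6 and C8. C8 bears an ethyl group. C6 bears a methyl ester group, attached through its carbonyl carbon. Neither alkyne carbon carries a hydrogen.

Two bonds form, C2-C6 and N9-C8, and each joins one end of the three-atom chain to one alkyne carbon. C2 pairs with the carbon that bears the ester group, and N9 pairs with the carbon that bears the ethyl group. C6-C8 drops to a double bond. C2-N4 also drops to a double bond.

The product `CC[c:8]1[nH:9][n:4][cH:2][c:6]1C(=O)OC` is a pyrazole, and its five-membered ring is new. In that ring C2 bears its hydrogen, N9 its hydrogen, C8 the ethyl group and C6 the ester group, while N4 bears only its two ring bonds and the formal charges are gone.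

Both barriers count from the separated molecules, at B3LYP-D3(BJ)/def2-SVP, with geometries and harmonic frequencies of that level, as ideal gases at 298.15 K and 1 atm each; in this class two molecules meet at the saddle point. From electronic to Gibbs free energy a barrier adds three changes: zero-point energy, thermal enthalpy, and entropy times minus the temperature. 3.7 kcal/mol in electronic energy, 16.8 kcal/mol in free energy: a correction of +13.1 kcal/mol. The entropy term alone comes to +12.7 kcal/mol: at the saddle point two molecules move as one unit, and free motion has turned into vibration. In the 108 reactions counted for this class the median correction is +12.3 kcal/mol, four in five from +11.3 kcal/mol to +13.9 kcal/mol; here it lies inside that range. Adding 12.3 kcal/mol to the electronic barrier of each of these reactions gave the one in free energy to within 1.6 kcal/mol in at least four cases in five: the margin to keep. 3.7 kcal/mol plus 12.3 kcal/mol makes 16.0 kcal/mol; computed: 16.8 kcal/mol; the gap, 0.8 kcal/mol, lies inside the margin.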